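`[H]/[N:1]=[C:8](\N)[CH2:6][CH:5](C)[NH:9]C`

Next to the reacting atoms the drawing shows an amino group on C8, a methyl group on C5 and a methyl group on N9: `[H]/[N:1]=[C:8](\N)[CH2:6][CH:5](C)[NH:9]C>>N[C:8]([NH2:1])=[CH2:6].C/[N:9]=[CH:5]/C`. A hydrogen-nitrogen bond forms, a carbon-carbon bond breaks, a hydrogen-nitrogen bond breaks, a carbon-carbon single bond becomes a double bond, a carbon-nitrogen single bond becomes a double bond and a carbon-nitrogen double bond becomes a single bond: this pattern the step shares with the other members of its class, steps that start from one molecule, all from a public data set, all recomputed alike. Membership goes by the changing bonds and by which of them share an atom, not by what else the molecule bears; the largest member has 10 non-hydrogen atoms. The reactant `[H]/[N:1]=[C:8](\N)[CH2:6][CH:5](C)[NH:9]C` is one open chain, an amidine end joined through the methylene carbon C6 to a secondary amine end. N1 is the imine nitrogen of the amidine, doubly bonded to C8 and bearing one hydrogen besides, and H9 is the hydrogen on the amine nitrogen N9. C5, the carbon that holds N9, also bears one hydrogen. At the saddle point the reacting atoms N1, C8, C6, C5, N9 and H9 form a ring of six atoms. In this step the N9-H9 bond breaks and the N1-H9 bond forms, while the C5-C6 bond breaks and the chain parts into two molecules. C5-N9 rises to a double bond, C8-C6 rises to a double bond, and C8-N1 drops to a single bond. One product, `[CH2:6]=[C:8](N)[NH2:1]`, is an alkene with a terminal methylene at C6 and two amino groups on C8, the new one being N1 with the former H9. The other product, `C/[CH:5]=[N:9]/C`, is an imine, with its new double bond between C5 and N9. Both barriers are electronic energies in the gas phase, counted from the minimum at the reactant end of the path, on geometries from B3LYP-D3(BJ)/def2-SVP. From M06-2X/def2-TZVP to ωB97M-V/def2-TZVP this step's barrier goes from 40.2 kcal/mol to 41.8 kcal/mol: by +1.6 kcal/mol. The class's own record, 46 steps computed alike: a median move of +1.7 kcal/mol, eight of ten from +1.1 kcal/mol to +2.3 kcal/mol: this step lies inside that span. The barrier at ωB97M-V/def2-TZVP of a next step computed alike is estimated by its barrier at M06-2X/def2-TZVP with the class's median added, give or take 0.6 kcal/mol: the sum lay that near in eight of ten or more of the steps counted. If nothing is added, this step's barrier at M06-2X/def2-TZVP is 1.6 kcal/mol off the one at ωB97M-V/def2-TZVP; with the median added the sum reads 41.9 kcal/mol and misses by 0.1 kcal/mol: within the allowance. This step belongs to the 46 steps counted.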